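Notes to self, one group changed in a diazo cycloaddition. Start with the drawings. `c1ccc([CH:3]=[N+:8]=[N-:1])cc1` has a phenyl group on C3, `CN(C)C(=O)[CH:3]=[N+:8]=[N-:1]` has a dimethylcarbamoyl group on C3, and each of them meets the same partner, `COC(=O)OC[C:5]#[CH:2]`. In that partner C2 is the terminal alkyne carbon, and C5 bears a methylene with the carbonate behind it. The varied group therefore sits directly on an atom that gains a bond.

The phenyl member as drawn: `c1ccc([CH:3]=[N+:8]=[N-:1])cc1.COC(=O)OC[C:5]#[CH:2]>>COC(=O)OC[C:5]1=[CH:2][N:1]=[N:8][C@H:3]1c1ccccc1`. The dimethylcarbamoyl member is drawn the same way: `CN(C)C(=O)[CH:3]=[N+:8]=[N-:1].COC(=O)OC[C:5]#[CH:2]>>COC(=O)OC[C:5]1=[CH:2][N:1]=[N:8][C@H:3]1C(=O)N(C)C`. C3-C5 and N1-C2 form, a ring of five atoms closes, C2-C5 drops from a triple to a double bond, and C3-N8 drops to a single bond.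

The forecaster reasoned that the alkyne would be only weakly activated. It expected the barrier to hang mostly on how nucleophilic and how easily distorted the diazo partner was. It reasoned that a carbonyl conjugated with C3 would lower the filled orbital of the dipole and make C3 less nucleophilic. The forecaster expected the phenyl group to raise that filled orbital. The forecaster concluded that the phenyl member would have the lower barrier, and it guessed a size for the gap.

For the energies, here the level is ωB97M-V/def2-TZVP//B3LYP-D3(BJ)/def2-SVP in the gas phase, energies are told in electronic energy and a barrier is measured from the separated molecules, save where something else is named. On the direction of the effect, the blind forecast that the phenyl member would have the lower barrier holds: the barrier in electronic energy above the separated molecules at ωB97M-V/def2-TZVP//B3LYP-D3(BJ)/def2-SVP in the gas phase for the dimethylcarbamoyl member, 15.7 kcal/mol, is higher than that for the phenyl member, 14.3 kcal/mol. The blind forecast of 3.0 kcal/mol for the gap by which the phenyl member would lie below the other, both barriers taken in electronic energy above the separated molecules at ωB97M-V/def2-TZVP//B3LYP-D3(BJ)/def2-SVP in the gas phase, came out 1.6 kcal/mol too large, which counts as a hit. From one member to the other, the barrier in electronic energy above the separated molecules at ωB97M-V/def2-TZVP//B3LYP-D3(BJ)/def2-SVP in the gas phase of the dimethylcarbamoyl member lies 1.4 kcal/mol above that of the phenyl member.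

Now the two transition states. By bond order is meant the Wiberg bond order in the IAO basis, at B3LYP-D3(BJ)/def2-SVP. Looking at where each one sits on the path, the transition state is early in both members. The varied group stands on C3. The bond to ask about is C3-C5, and then N1-C2. The two members are about the same in the mean share of their change in bond order that the two forming bonds have made, the share of its change in bond order that C3-C5 has made, the share of its change in bond order that N1-C2 has made and the synchronicity, all at the transition state. Within the dimethylcarbamoyl member, C3-C5 and N1-C2 are about equally far along at the transition state of the dimethylcarbamoyl member.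

Where the step ends, the reaction energy in electronic energy between the separate, relaxed molecules of the two sides at ωB97M-V/def2-TZVP//B3LYP-D3(BJ)/def2-SVP in the gas phase for the phenyl member, -56.9 kcal/mol, is lower than that for the dimethylcarbamoyl member, -53.6 kcal/mol. Back at the geometry's own level, the barrier in electronic energy above the separated molecules at B3LYP-D3(BJ)/def2-SVP in the gas phase for the phenyl member, 9.7 kcal/mol, and that for the dimethylcarbamoyl member, 9.0 kcal/mol, are about the same.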